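The drawn structures come first. As drawn, the step reads `C1[C@@H]([C@H](C=CC=1O)O)C(=O)/[CH:6]=[CH:4]/c1ccc(cc1)Cl.C1[CH:5]=[CH:1][CH:7]=[CH:3]1.c1(cc(cc(C(F)(F)F)c1)C(F)(F)F)NC(Nc1cc(cc(C(F)(F)F)c1)C(F)(F)F)=S>>O=C([C@@H]1[C@H](C=CC(O)=C1)O)[C@H:6]1[C@@H:4]([C@H:5]2C[C@@H:3]1[CH:7]=[CH:1]2)c1ccc(cc1)Cl.FC(F)(c1cc(C(F)(F)F)cc(c1)NC(=S)Nc1cc(C(F)(F)F)cc(C(F)(F)F)c1)F`. The drawing shows a Diels-Alder reaction of an unsaturated carbonyl compound with a thiourea beside it. On the left, C6 and C4 are joined by a double bond; C6 carries the ketone carbonyl and C4 carries the chlorophenyl ring. The cyclopentadiene holds two double bonds, C5-C1 and C7-C3, and the diaryl thiourea stands unchanged on both sides. In the product, C4 is bonded to C5, C6 is bonded to C3, C6-C4, C5-C1 and C7-C3 are single bonds, and C1-C7 is a double bond. What do these structures leave open? How high does the barrier lie, and how long are the two new bonds at the transition state?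

The forecaster saw the drawings, the bonds that change, the method and the questions, but no number. The forecaster reasoned that the two nitrogen-hydrogen groups of the thiourea should bind the carbonyl oxygen. It assumed that the trifluoromethyl-bearing rings would make those groups more acidic. It expected this binding to withdraw electron density from the enone. The forecaster concluded that C4 would be the main electrophilic site and that C6 would gain enolate character. It expected C4-C5 to run ahead of C6-C3 in a clearly asynchronous transition state. For the barrier, the forecaster judged that simple enones should react readily with cyclopentadiene. It reasoned that attraction among the diene, the aryl ring and the thiourea in the bound minimum would raise the apparent barrier. It expected the substituent on C4 and the lost styryl conjugation to raise the barrier as well, whereas the forecaster thought that binding by the thiourea would lower it. The forecaster judged that these effects would partly offset one another.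

What, then, does the calculation rest on? The source of both energies and geometries is the neural network potential OrbMol v2. The potential aims to copy ωB97M-V/def2-TZVPD. A small network taught on like steps at the potential's target DFT level corrected geometries and energies alike. Values are gas-phase electronic energy, counted from the minimum at the start of the path; at the start of the path the molecules lie together as one complex. The barrier comes out as a 19.5 kcal/mol barrier. The blind guess of 15.0 kcal/mol for the barrier was 4.5 kcal/mol too low. Set beside it stands an energy of reaction of -18.0 kcal/mol from one end of the path to the other, the products staying together as one complex. Just one starting arrangement and conformer of the partners was followed.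

Now the geometry of the transition state. GFN2-xTB supplied the bond orders, of Wiberg's kind. What has happened to the alkene bond there? The computed structure shows a bond order of 1.37 for C6-C4 in the transition state. In the cyclopentadiene part it has a bond order of 1.40 for C5-C1, a bond order of 1.37 for C1-C7 and a bond order of 1.54 for C7-C3.

How long is the new bond at C4? The product has C4-C5 measuring 1.56 Å at the path's product end, and the saddle point has C4-C5 of length 2.01 Å at the transition state. The guess of 2.12 Å for C4-C5 ended up 0.11 Å too long. Alongside stands a bond order of 0.41 for C4-C5.

And the new bond at C6? The saddle point carries a bond order of 0.17 for C6-C3. The product has C6-C3 of length 1.58 Å at the end of the path, and the saddle point has C6-C3 of length 2.54 Å at the transition state. The guess of 2.60 Å for C6-C3 lay 0.06 Å too long. A hydrogen bond that is not drawn joins a hydrogen on nitrogen of the diaryl thiourea to a carbonyl oxygen at all three points. The carbonyl group on the alkene lies away from the diene (exo), and the other approach is not told here.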